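Student: Can you walk me through `COC(=O)[CH:8]=[N+:5]=[N-:6].C1COC(C[C:1]#[CH:4])O1>>COC(=O)[C@H:8]1[N:5]=[N:6][CH:4]=[C:1]1CC1OCCO1` along its path?

Tutor: Start with the bonds that have to be made: C8-C1 and N6-C4. C8 is the diazo carbon, which carries the ester group and one hydrogen, and N6 is the terminal nitrogen of the diazo unit. C1 is the inner alkyne carbon, which carries a methylene group leading to the ring with two oxygens, and C4 is the terminal alkyne carbon with its hydrogen. Two bonds form. As drawn, C8-N5 drops to a single bond and C1-C4 drops to a double bond. In the drawing of the diazo compound, N5 carries a positive formal charge and N6 a negative one, while the product as drawn carries neither. C8, N5, N6, C4 and C1 make up a ring of five atoms in the product. C8 keeps its hydrogen and its ester group and stands in that ring as a stereocentre. Neither the ester group nor the ring with two oxygens gains or loses a bond as drawn.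

As drawn, from left to right, this step is a 1,3-dipolar cycloaddition of a diazo compound to an alkyne.

With the structures read, we can turn to the calculation. Energies are given in electronic energy at B3LYP-D3(BJ)/def2-SVP in the gas phase and a barrier is counted from the complex of the two partners, unless something else is named. The bond orders are of Wiberg's kind, in the IAO basis and the charges are IAO charges. Along the path the bonds change in one stage.

On the climb, keep your eye on C8 and C1, and on N6 and C4.

Once 25% of the stretch of the path in which the bonds change lies behind, the electronic energy at B3LYP-D3(BJ)/def2-SVP in the gas phase has come to 22.0 kcal/mol above the complex of the two partners; C8-C1 measures 2.36 Å (bond order 0.19), N6-C4 measures 2.29 Å (0.21).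

Where does the transition state lie? 34% of the stretch of the path in which the bonds change lies before the transition state.

How high does it stand? The calculation gives a barrier of 23.2 kcal/mol above the complex of the two partners, in electronic energy at B3LYP-D3(BJ)/def2-SVP in the gas phase. Beside it stands a barrier of 25.7 kcal/mol above the complex of the two partners, in electronic energy at ωB97M-V/def2-TZVP//B3LYP-D3(BJ)/def2-SVP in the gas phase.

How far have the two forming bonds come by then? At the transition state the two forming bonds stand, on average, at 29% of their change in bond order; under 40% counts as early and over 60% as late, so it is early; the per cent of the stretch measures something else, the place on the way. In that structure the five reacting atoms form a ring, and the carbonyl group on C8 is s-trans, with its oxygen on the side of its bond to C8 away from the double bond C8-N5.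

Now go on to the descent, and look again at C8 and C1, and at N6 and C4.

Once 75% of the stretch of the path in which the bonds change lies behind, the electronic energy at B3LYP-D3(BJ)/def2-SVP in the gas phase has come to 5.3 kcal/mol below the complex of the two partners; C8-C1 measures 1.78 Å (bond order 0.83), N6-C4 measures 1.81 Å (0.82).

At 75% of that stretch the path is not yet at its end: the energy there lies 32.5 kcal/mol above the minimum at the product end of the path. The whole path has a reaction energy that comes to -37.8 kcal/mol between the minima at the two ends of the path, in electronic energy at B3LYP-D3(BJ)/def2-SVP in the gas phase.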